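`F/[CH:9]=[CH:1]/[CH:3]=[CH:5]/CCC/[CH:6]=[CH:7]/Cl`

Which bonds change when this halogenated chain closes its rings, how high is the barrier, and do the new bonds form together or one after the other?

Fluorine sits on C9, the outer atom of the double bond C9-C1, and C1-C3 joins that bond to the double bond C3-C5. Chlorine sits on C7, the outer atom of the double bond C7-C6. Three methylene groups link C5 to C6. The reaction as drawn is `F/[CH:9]=[CH:1]/[CH:3]=[CH:5]/CCC/[CH:6]=[CH:7]/Cl>>F[C@@H:9]1[CH:1]=[CH:3][C@@H:5]2CCC[C@H:6]2[C@@H:7]1Cl`.

The step drawn here, read from left to right, is an intramolecular Diels-Alder reaction.

C9-C7 forms and C5-C6 forms. C1-C3 rises to a double bond, C9-C1 drops to a single bond, C3-C5 drops to a single bond and C7-C6 drops to a single bond. The product as drawn holds a six-membered ring fused to a five-membered ring. The ring fusion at the transition state is trans.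

The forecaster reasoned that neither halogen would polarise the reaction strongly. It reasoned that the tether would lower the barrier by preorganising the chain. The forecaster reasoned that C5-C6 would form ahead of C9-C7 because the short tether would have to bring C5 and C6 together. It thought that the halogens on C9 and C7 would retard C9-C7 further. It concluded that the path would run in a single stage with no intermediate. It judged that the transition state would be central, with the new bonds partly formed.

Now to the calculation. Here the level is B3LYP-D3(BJ)/def2-SVP in the gas phase, energies are told in electronic energy and a barrier is measured from the minimum at the reactant end of the path, save where something else is named. By bond order is meant the Wiberg bond order in the IAO basis.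

The two bonds to watch on the climb are C9-C7 and C5-C6. 27% into the stretch of the path in which the bonds change, the electronic energy at B3LYP-D3(BJ)/def2-SVP in the gas phase stands at 20.8 kcal/mol above the minimum at the reactant end of the path; C9-C7 is 2.49 Å long (bond order 0.14), C5-C6 is 2.37 Å long (0.16).

Where does the transition state lie? The transition state lies at 45% of the stretch of the path in which the bonds change. On the place of the saddle point, the blind forecast that the transition state would be central does not hold: at the transition state the two forming bonds stand, on average, at 35% of their change in bond order; under 40% counts as early and over 60% as late, so it is early; the per cent of the stretch measures something else, the place on the way.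

The climb to that saddle point comes out as a 27.6 kcal/mol barrier at ωB97M-V/def2-TZVP//B3LYP-D3(BJ)/def2-SVP in the gas phase, in electronic energy, above the minimum at the reactant end of the path. On the path itself the calculation gives a 24.1 kcal/mol barrier at B3LYP-D3(BJ)/def2-SVP in the gas phase, in electronic energy, above the minimum at the reactant end of the path. The blind forecast of 27.0 kcal/mol for the barrier in electronic energy above the minimum at the reactant end of the path at B3LYP-D3(BJ)/def2-SVP in the gas phase lies 2.9 kcal/mol over the calculated value.

Do C5-C6 and C9-C7 change together or one after the other? The blind forecast that C5-C6 would change before C9-C7 along the path does not hold: along the path C5-C6 and C9-C7 change together. Bond by bond, C5-C6 is half changed at 54% of the stretch of the path in which the bonds change, and C9-C7 is half changed at 55% of that stretch. As to the number of stages, the blind forecast that the path would run in one stage holds: the path has a single stage.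

Beyond the transition state, C9-C7 and C5-C6 are again the bonds to read. 75% into the stretch of the path in which the bonds change, the electronic energy at B3LYP-D3(BJ)/def2-SVP in the gas phase stands at 8.3 kcal/mol above the minimum at the reactant end of the path; C9-C7 is 1.97 Å long (bond order 0.74), C5-C6 is 1.89 Å long (0.77).

At 75% of that stretch the path is not yet at its end: the energy there lies 36.2 kcal/mol above the minimum at the product end of the path.

The step has a reaction energy of -27.9 kcal/mol at B3LYP-D3(BJ)/def2-SVP in the gas phase, in electronic energy, between the minima at the two ends of the path.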